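The bonds that form and break are read from the step itself: `[CoH:5]<-1(<-[CH:1](=[CH2:3]1)CN1C(C(=O)c2cc(-c3ccc(cc3)OC)ccc21)=O)(<-[C-]#[O+])(<-[C-]#[O+])<-[C-:4]#[O+]>>[Co:5](<-[C-]#[O+])(<-[C-]#[O+])(<-[C-:4]#[O+])[C@H:1]([CH3:3])CN1C(C(c2cc(-c3ccc(OC)cc3)ccc12)=O)=O`. C3-H5 forms while Co5-H5 and Co5-C3 turn into an agostic contact. The step is an insertion of an alkene into a cobalt-hydrogen bond that gives the branched alkyl. Arrows mark ligand atoms that lend electrons to the metal, and arrows from neighbouring carbons stand together for one side-on hold. Read in that way, the starting complex has the hydrogen H5 bonded to Co5, and it has the alkene C1-C3 on the same cobalt. C1 carries a methylene group, and this leads to the ring nitrogen of an isatin unit bearing a methoxyphenyl group. The ligands on Co5 at the start include three carbon monoxide ligands. In the final drawing, Co5 is bonded to C1 as an alkyl carbon, and C3 has become a methyl group on C1. The atoms that move are therefore taken to be H5, C1 and C3, while the isatin unit stays a spectator in the drawing. The origin of both geometries and energies is a neural network potential, OrbMol v2; OrbMol v2 was fitted to ωB97M-V/def2-TZVPD, and a small network trained at this level on similar steps corrected geometries and energies alike.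

The drawing leaves several matters open. How does the alkene lie at the start? At the start the alkene lies across the line from Co5 to H5, so its turn is part of the climb. Where does the carbonyl carbon C4 stand on the metal? On Co5, C4 starts opposite H5, and at the end it stands beside H5. What becomes of H5 and C3 on the metal at the end? At the end H5 and C3 are held by Co5 in an agostic contact, which the drawing omits. What spin does the complex carry? All three points were computed as singlets. One arrangement of the ligands was computed. The earlier and later steps of the cycle were left out. No other reactive group of the molecule was tested.

Now the shape at the three points. How far along is the hydrogen transfer at the top of the barrier? C3-H5 is 1.71 Å at the top of the barrier and 1.16 Å in the final form. Co5-H5 goes from 1.47 Å through 1.49 Å at the top of the barrier to 1.76 Å. Co5-C3 passes from 2.08 Å through 2.14 Å at the top of the barrier to 2.22 Å. What geometry does the moving hydrogen pass through? At the top of the barrier the angle Co5-H5-C3 comes to 83°, and the angle C1-Co5-H5 measures 91° at the top of the barrier. What happens to the alkene bond itself? In the starting form C1-C3 is 1.39 Å, at the top of the barrier 1.39 Å, in the final form 1.50 Å. How do the bonds from cobalt to C1 and C4 respond? Co5-C1 goes from 2.09 Å at the top of the barrier to 1.96 Å in the final form. In the starting form Co5-C4 is 1.84 Å, at the top of the barrier 1.78 Å, in the final form 1.78 Å.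

The energies come last. Gas-phase electronic energy is meant, counted from the starting form. This step has a barrier that comes to 8.2 kcal/mol. A single initial conformer lies behind the barrier. Counted from the start, the final form is 1.9 kcal/mol lower. The final form meets a return barrier of 10.1 kcal/mol. The electronic energies contain no zero-point energy, and a hydrogen moves in this step. The calculation did not choose which carbon ends on cobalt; the drawing set it.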